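Can any one path be singled out from the four ring closures open to the diene `[CH2:2]=[CH:9]/[CH:3]=[CH:7]/Br` and `[CH2:6]=[CH:1]C(=O)OCC#N`?

The fork has to be laid out before that can be asked properly. In the diene, C2 is the methylene end and C7 is the end that carries the bromine, with C9 and C3 between them. In the second molecule, C1 carries the ester group and C6 is the methylene end. Two new bonds must form, and the two ends of the diene can meet C1 and C6 in two pairings. The ortho pairing joins C2 to C6 and C7 to C1, as in `Br/[CH:7]=[CH:3]/[CH:9]=[CH2:2].N#CCOC(=O)[CH:1]=[CH2:6]>>N#CCOC(=O)[C@@H:1]1[C@@H:7](Br)[CH:3]=[CH:9][CH2:2][CH2:6]1`. Bromine and ester then stand on neighbouring carbons of the six-membered ring, as in `N#CCOC(=O)[C@H:1]1[CH2:6][CH2:2][CH:9]=[CH:3][C@@H:7]1Br`. The meta pairing joins C2 to C1 and C7 to C6, as in `Br/[CH:7]=[CH:3]/[CH:9]=[CH2:2].N#CCOC(=O)[CH:1]=[CH2:6]>>N#CCOC(=O)[C@@H:1]1[CH2:2][CH:9]=[CH:3][C@@H:7](Br)[CH2:6]1`. Here C6 stands between the two substituted ring carbons, as in `N#CCOC(=O)[C@@H:1]1[CH2:2][CH:9]=[CH:3][C@@H:7](Br)[CH2:6]1`. Each pairing also goes by two names, exo and endo, and the endo products are `N#CCOC(=O)[C@H:1]1[CH2:6][CH2:2][CH:9]=[CH:3][C@H:7]1Br` and `N#CCOC(=O)[C@@H:1]1[CH2:2][CH:9]=[CH:3][C@H:7](Br)[CH2:6]1`; the names differ in the drawn configuration at C7. On all four paths, C9-C3 rises to a double bond while C2-C9, C3-C7 and C1-C6 drop to single bonds, and the reacting atoms form a ring of six atoms at the transition state.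

What has to be known at each saddle point? Two things: how far each new bond has come, and what barrier the path has. By bond order is meant the Wiberg bond order in the IAO basis, at B3LYP-D3(BJ)/def2-SVP.

Start with the exo ortho path. How far have its two bonds come? C2-C6 has made 47% of its change in bond order at the transition state of the exo ortho path, and C7-C1 has made 23% of its change in bond order. On average the two forming bonds stand at 35% of their change in bond order. Energies need a convention before they mean anything: energies are given in electronic energy at ωB97M-V/def2-TZVP//B3LYP-D3(BJ)/def2-SVP in the gas phase, unless something else is named, and a barrier is counted from the separated molecules. This path has a 15.6 kcal/mol barrier in electronic energy above the separated molecules at ωB97M-V/def2-TZVP//B3LYP-D3(BJ)/def2-SVP in the gas phase on the exo ortho path.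

Turn to the exo meta path, where the atoms pair differently. What do its new bonds show? C2-C1 has made 28% of its change in bond order at the transition state of the exo meta path, and C7-C6 has made 42% of its change in bond order. On average the two forming bonds stand at 35% of their change in bond order. The path has a 16.0 kcal/mol barrier in electronic energy above the separated molecules at ωB97M-V/def2-TZVP//B3LYP-D3(BJ)/def2-SVP in the gas phase on the exo meta path.

The endo ortho path pairs its atoms as the exo ortho path does. Does its saddle point differ? C2-C6 has made 47% of its change in bond order at the transition state of the endo ortho path, and C7-C1 has made 22% of its change in bond order. On average the two forming bonds stand at 35% of their change in bond order. This path comes to a 14.4 kcal/mol barrier in electronic energy above the separated molecules at ωB97M-V/def2-TZVP//B3LYP-D3(BJ)/def2-SVP in the gas phase on the endo ortho path.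

That leaves the endo meta path. C2-C1 has made 28% of its change in bond order at the transition state of the endo meta path, and C7-C6 has made 43% of its change in bond order. On average the two forming bonds stand at 35% of their change in bond order. Its barrier is a 14.8 kcal/mol barrier in electronic energy above the separated molecules at ωB97M-V/def2-TZVP//B3LYP-D3(BJ)/def2-SVP in the gas phase on the endo meta path.

Now the opening question can be put to the two endo paths. The barrier in electronic energy above the separated molecules at ωB97M-V/def2-TZVP//B3LYP-D3(BJ)/def2-SVP in the gas phase of the endo ortho path and that of the endo meta path lie 0.4 kcal/mol apart, which counts as about the same. For the verdict, the endo ortho path and the endo meta path lie too close to name a winner. The whole series spans a range of 1.6 kcal/mol between the lowest and the highest value of the barrier in electronic energy above the separated molecules at ωB97M-V/def2-TZVP//B3LYP-D3(BJ)/def2-SVP in the gas phase in the series.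

What does the name exo or endo do within one pairing? For the ortho pairing, the barrier in electronic energy above the separated molecules at ωB97M-V/def2-TZVP//B3LYP-D3(BJ)/def2-SVP in the gas phase on the exo ortho path, 15.6 kcal/mol, is higher than that on the endo ortho path, 14.4 kcal/mol. For the meta pairing, the barrier in electronic energy above the separated molecules at ωB97M-V/def2-TZVP//B3LYP-D3(BJ)/def2-SVP in the gas phase on the exo meta path, 16.0 kcal/mol, is higher than that on the endo meta path, 14.8 kcal/mol. And across the pairings, the barrier in electronic energy above the separated molecules at ωB97M-V/def2-TZVP//B3LYP-D3(BJ)/def2-SVP in the gas phase on the endo meta path, 14.8 kcal/mol, and that on the exo ortho path, 15.6 kcal/mol, are about the same.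

What of the structures themselves? Do the two new bonds come along evenly? In the calculation, in rising order of the synchronicity at the transition state: the endo ortho path, 0.64, and the exo ortho path, 0.67, about the same; the endo meta path, 0.79, and the exo meta path, 0.80, about the same. On the ortho paths, which bond has come further? At the transition state of the exo ortho path, C2-C6 is further along than C7-C1, and C2-C6 is further along than C7-C1 at the transition state of the endo ortho path. Where on the way do these saddle points stand? In the calculation, the transition state is early in all four paths.

One question remains: what do the products give back? Here the calculation lists, in rising order of the reaction energy in electronic energy between the separate, relaxed molecules of the two sides at ωB97M-V/def2-TZVP//B3LYP-D3(BJ)/def2-SVP in the gas phase: the exo meta path, -49.8 kcal/mol, and the endo meta path, -49.3 kcal/mol, and the endo ortho path, -49.0 kcal/mol, and the exo ortho path, -48.9 kcal/mol, about the same.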